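Take nothing on trust, and begin with what is drawn: `c1ccc([N+:1](=[CH2:5])[O-:3])cc1.C[C:4](C(F)(F)F)=[CH2:8]>>C[C@:4]1(C(F)(F)F)[CH2:5][N:1](c2ccccc2)[O:3][CH2:8]1`. On the left, N1 carries a phenyl ring and O3, and a double bond joins it to C5, a methylene carbon with two hydrogens. N1 bears the formal positive charge and O3 the formal negative one. In the second molecule, C4 carries a methyl group and a trifluoromethyl group, and a double bond joins it to C8, the methylene end. These groups stay where they are from left to right: the phenyl ring on N1, the other two on C4. The step drawn here, read from left to right, is a 1,3-dipolar cycloaddition of a nitrone to an alkene.

Now count what must change. Two bonds form, C5-C4 and O3-C8. C5-N1 drops to a single bond, and C4-C8 drops to a single bond. The new ring as drawn holds five atoms: O3 is bonded to N1 and C8, N1 to C5, C5 to C4, and C4 to C8. The drawing of the right side marks C4 as a stereocentre. The transition state on this path is the exo one, with the methyl group as the reference group.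

Energies and distances have to come from the calculation, and its terms need stating: energies are given in electronic energy at B3LYP-D3(BJ)/def2-SVP in the gas phase and a barrier is counted from the complex of the two partners, unless something else is named. Likewise, bond orders are Wiberg bond orders in the IAO basis.

Take C5 and C4, and O3 and C8. How far apart do they stand near the start of the stretch in which the bonds change? At 2% of the stretch of the path in which the bonds change, the electronic energy at B3LYP-D3(BJ)/def2-SVP in the gas phase is 2.6 kcal/mol above the complex of the two partners, with C5-C4 at 2.80 Å (bond order 0.05), O3-C8 at 2.55 Å (0.07).

How high is the barrier, then? The calculation gives a barrier of 9.7 kcal/mol in electronic energy above the complex of the two partners at B3LYP-D3(BJ)/def2-SVP in the gas phase. Beside it stands a barrier of 13.4 kcal/mol in electronic energy above the complex of the two partners at ωB97M-V/def2-TZVP//B3LYP-D3(BJ)/def2-SVP in the gas phase.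

Where on the path does that top lie? The transition state lies at 51% of the stretch of the path in which the bonds change. And by the bond orders, early or late? Early or late is judged here by the bond orders: on average the two forming bonds have come 36% of their way at the transition state (early under 40%, late over 60%), which makes it early; the place on the way, in per cent of the stretch, is a second measure.

The two new bonds deserve a sharper question. Has O3-C8 or C5-C4 come further at the transition state? At the transition state, O3-C8 and C5-C4 are about equally far along. And over the rest of the path, do C5-C4 and O3-C8 change together, or one after the other? Along the path O3-C8 and C5-C4 change together. The path runs in one stage. At what place does each of the two pass the middle of its change? C5-C4 is half changed at 60% of the stretch of the path in which the bonds change, and O3-C8 is half changed at 60% of that stretch.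

How short have C5-C4 and O3-C8 become near the close of the stretch? At 97% of the stretch of the path in which the bonds change, the electronic energy at B3LYP-D3(BJ)/def2-SVP in the gas phase is 19.0 kcal/mol below the complex of the two partners, with C5-C4 at 1.68 Å (bond order 0.89), O3-C8 at 1.56 Å (0.88). Still, at 97% of that stretch the path is not yet at its end: the energy there lies 9.8 kcal/mol above the minimum at the product end of the path. For the whole step there is a reaction energy of -28.8 kcal/mol in electronic energy between the minima at the two ends of the path at B3LYP-D3(BJ)/def2-SVP in the gas phase.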